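`[CH3:7][OH:4].C[C:9](C)=[N:1]c1ccccc1Cl`

Two methyl groups sit on C9 and a chlorophenyl ring sits on N1 in the imine of `[CH3:7][OH:4].C[C:9](C)=[N:1]c1ccccc1Cl>>[CH2:7]=[O:4].C[CH:9](C)[NH:1]c1ccccc1Cl`, while C7 and O4 of the alcohol carry hydrogens alone. As drawn, from left to right, this step is an uncatalysed transfer of two hydrogens from an alcohol to an imine. The alcohol is methanol, `[CH3:7][OH:4]`: its one carbon, C7, bears three hydrogens, H7 among them, and the oxygen O4, which in turn bears H4. The imine, `C[C:9](C)=[N:1]c1ccccc1Cl`, has a carbon-nitrogen double bond between C9 and N1. Neither of these two atoms bears a hydrogen as drawn: C9 carries its two methyl groups, and N1 carries the aromatic ring. The chlorine stands on the ring carbon next to the one bonded to N1, in the ortho position. All four species are drawn neutral. Two hydrogens change partners in this step. H7 passes from carbon to carbon: H7-C9 forms and H7-C7 breaks. H4 passes from oxygen to nitrogen: H4-N1 forms and O4-H4 breaks. Within the alcohol, C7-O4 rises to a double bond; within the imine, C9-N1 drops to a single bond. No bond forms between the heavy atoms of the two molecules, and the methyl groups, the ring and the chlorine stay as drawn. The products are formaldehyde, `[CH2:7]=[O:4]`, with two hydrogens on C7 and a new carbon-oxygen double bond, and the secondary amine `C[CH:9](C)[NH:1]c1ccccc1Cl`, in which C9 now bears the former H7 and N1 now bears the former H4.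
On geometries from B3LYP-D3(BJ)/def2-SVP throughout: electronic energies in the gas phase, with barriers from the separated molecules. -6.8 kcal/mol: by so much this step's barrier moves from B3LYP/def2-SVP, 26.0 kcal/mol, to B3LYP-D3(BJ)/def2-SVP, 19.2 kcal/mol. Eight of ten of the 92 steps of its class computed alike show a move between -7.8 kcal/mol and -5.1 kcal/mol, with a median of -6.3 kcal/mol: this step lies inside that span. The barrier at B3LYP/def2-SVP with the class's median added came within 1.5 kcal/mol of the barrier at B3LYP-D3(BJ)/def2-SVP in eight of ten or more of these steps: allow for as much on a next step of the class. On this step itself 26.0 kcal/mol with the median added gives 19.7 kcal/mol, 0.5 kcal/mol from the 19.2 kcal/mol at B3LYP-D3(BJ)/def2-SVP: within that allowance; taken as it is, the barrier at B3LYP/def2-SVP misses that at B3LYP-D3(BJ)/def2-SVP by 6.8 kcal/mol; this step is one of the 92 steps counted. With the geometries unchanged, a better level, ωB97M-V/def2-TZVP, gives this step a barrier of 31.1 kcal/mol.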